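Start from the drawing: `COC(=O)CC[C:4]#[CH:8].C1CO[BH:1]O1>>COC(=O)CC[C:4](=[CH2:8])[B:1]1OCCO1`. C8 is the end of the triple bond and bears one hydrogen of its own. C4 bears a chain of two methylene groups that ends in the methyl ester group. The boron reagent is a five-membered ring of boron, two oxygens and two carbons. B1 sits between the two ring oxygens and carries H1. Comparing the two sides of the drawing, C4-B1 forms, C8-H1 forms and B1-H1 breaks. C4-C8 is drawn triple on the left and double on the right.

The step drawn here, read from left to right, is a hydroboration of an alkyne by a free monomeric borane, boron and hydrogen adding to one side over four centres.

What has to be known before anyone quotes a barrier for this step? Which kind of energy is meant? From which starting point is it counted? And how far apart do the possible answers lie?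

A convention comes first. Unless the sentence names something else, read every energy as electronic energy at ωB97M-V/def2-TZVP on geometries from B3LYP-D3(BJ)/def2-SVP in the gas phase and every barrier as measured from the separated molecules. On that footing the saddle point stands at a barrier of 32.8 kcal/mol at ωB97M-V/def2-TZVP//B3LYP-D3(BJ)/def2-SVP in the gas phase, in electronic energy, above the separated molecules.

Is bare electronic energy the number to trust? Take the kinds of energy one at a time. With the zero-point term included, the calculation arrives at a barrier of 33.7 kcal/mol at ωB97M-V/def2-TZVP//B3LYP-D3(BJ)/def2-SVP in the gas phase, in electronic energy with zero-point energy, above the separated molecules. The next kind is enthalpy, which gives a barrier of 32.8 kcal/mol at ωB97M-V/def2-TZVP//B3LYP-D3(BJ)/def2-SVP in the gas phase, in enthalpy, above the separated molecules.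

The free energy of activation is the difference in free energy between the transition state and the starting point, and it is the quantity that enters the rate constant in transition state theory. For this step the computed value is a barrier of 47.5 kcal/mol at ωB97M-V/def2-TZVP//B3LYP-D3(BJ)/def2-SVP in the gas phase, in free energy (harmonic, 1 atm), above the separated molecules. What does the handling of the low modes do to that? Treating them after Grimme yields a barrier of 47.3 kcal/mol at ωB97M-V/def2-TZVP//B3LYP-D3(BJ)/def2-SVP in the gas phase, in free energy (low modes after Grimme, 1 atm), above the separated molecules. And at the level of the geometries? There, the barrier, counted from the separated molecules, rises by 14.5 kcal/mol when free energy (low modes after Grimme, 1 atm) takes the place of electronic energy at B3LYP-D3(BJ)/def2-SVP in the gas phase. The standard state remains to be checked, and with it the calculation reaches a barrier of 45.4 kcal/mol at ωB97M-V/def2-TZVP//B3LYP-D3(BJ)/def2-SVP in the gas phase, in free energy (low modes after Grimme, 1 M), above the separated molecules.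

Now the other question: are the separated molecules the right zero? The two partners can also form a complex, a minimum at the reactant end of the path and a starting point of its own. Counted from there, the saddle point has a barrier of 38.0 kcal/mol at ωB97M-V/def2-TZVP//B3LYP-D3(BJ)/def2-SVP in the gas phase, in electronic energy, above the complex of the two partners. The free-energy counterpart is a barrier of 38.8 kcal/mol at ωB97M-V/def2-TZVP//B3LYP-D3(BJ)/def2-SVP in the gas phase, in free energy (low modes after Grimme, 1 atm), above the complex of the two partners. How far apart do the two zeros lie at the level of the geometries? Counted from the complex of the two partners the barrier in electronic energy at B3LYP-D3(BJ)/def2-SVP in the gas phase is 9.0 kcal/mol higher than counted from the separated molecules. One caution: in a basis of this size each partner borrows the other's basis functions once the two are close, which lowers the complex and the transition state by a few kcal/mol against the separated molecules (basis-set superposition).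

Where does the step lead? It ends at the alkene `[CH2:8]=[C:4](CCC(=O)OC)[B:1]1OCCO1`, with boron on C4. The step has a reaction energy of -42.6 kcal/mol at B3LYP-D3(BJ)/def2-SVP in the gas phase, in electronic energy, between the minima at the two ends of the path. It also has a reaction energy of -41.9 kcal/mol at ωB97M-V/def2-TZVP//B3LYP-D3(BJ)/def2-SVP in the gas phase, in electronic energy, between the minima at the two ends of the path.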